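The question: what does replacing the two cyanomethyl groups of `C[Si:9](C)(C)[C:2]([C:3]#[N:5])(CC#N)CC#N` by two cyano groups, as in `C[Si](C)(C)C(C#N)(C#N)C#N`, do to the barrier of the rearrangement and to its transition state?

Both reactions keep the same reacting frame. Si9 with its three methyl groups sits on C2, C2 is bonded to C3, and C3 is triple-bonded to N5. The cyano member is drawn as `C[Si:9](C)(C)[C:2](C#N)(C#N)[C:3]#[N:5]>>C[Si:9](C)(C)[N:5]=[C:3]=[C:2](C#N)C#N`, and the cyanomethyl member as `C[Si:9](C)(C)[C:2](CC#N)(CC#N)[C:3]#[N:5]>>C[Si:9](C)(C)[N:5]=[C:3]=[C:2](CC#N)CC#N`. In each drawing Si9-N5 forms, Si9-C2 breaks and C2-C3 rises to a double bond, while C3-N5 is triple in the reactant and double in the product.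

Only the two remaining groups on C2 differ. They stand directly on a reacting atom: C2 loses its bond to Si9. How high is the barrier in each member? And what does each transition state look like: how far have the two bonds come, where does charge sit, and where does the step end?

Unless the sentence names something else, read every energy as electronic energy at ωB97M-V/def2-TZVP on geometries from B3LYP-D3(BJ)/def2-SVP in the gas phase and every barrier as measured from the reactant at its lowest located minimum. In the calculation, from the cyanomethyl member to the cyano member the barrier in electronic energy above the reactant at its lowest located minimum at ωB97M-V/def2-TZVP//B3LYP-D3(BJ)/def2-SVP in the gas phase goes down by 13.5 kcal/mol, from 47.3 kcal/mol to 33.8 kcal/mol.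

Now the transition states. The charges are IAO charges and the bond orders are of Wiberg's kind, in the IAO basis, at B3LYP-D3(BJ)/def2-SVP. The transition state is central in both members. The change stands on C2. The bond to ask about next is Si9-C2, set against Si9-N5 on the nitrile end. Which of the two has come further in each member? In the optimised structures, Si9-C2 is further along than Si9-N5 at the transition state of the cyanomethyl member, and Si9-C2 is further along than Si9-N5 at the transition state of the cyano member. The two members are about the same in the mean share of their change in bond order that the two forming and breaking bonds have made and the charge on Si9, all at the transition state.

What differs is how evenly the bonds change. The synchronicity at the transition state of the cyano member, 0.23, is smaller than that at the transition state of the cyanomethyl member, 0.40.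

Charge is the next thing to compare, on C2, which carries the varied groups, and on N5, which receives Si9. The charge on C2 at the transition state of the cyanomethyl member, -0.23 e, is more positive than that at the transition state of the cyano member, -0.28 e. The charge on N5 at the transition state of the cyanomethyl member, -0.35 e, is more negative than that at the transition state of the cyano member, -0.29 e.

The drawn products differ in the same two groups on C2, and each retains the chain of N5, C3 and C2 with Si9 on nitrogen. Where does each step end? As computed, the reaction energy in electronic energy between the reactant and the product, each at its lowest located minimum at ωB97M-V/def2-TZVP//B3LYP-D3(BJ)/def2-SVP in the gas phase for the cyanomethyl member, 3.9 kcal/mol, is higher than that for the cyano member, -7.0 kcal/mol.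

A second pair of barriers completes the comparison: the barrier in electronic energy above the reactant at its lowest located minimum at B3LYP-D3(BJ)/def2-SVP in the gas phase for the cyano member, 32.4 kcal/mol, is lower than that for the cyanomethyl member, 47.7 kcal/mol.

And the charge on N5 at the transition state, set beside the barrier?

In this pair the lower barrier in electronic energy above the reactant at its lowest located minimum at ωB97M-V/def2-TZVP//B3LYP-D3(BJ)/def2-SVP in the gas phase goes with the less negative charge on N5 at the transition state.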